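Notes to self, the step under study: `O=[N+]([O-])[CH2:3][C@@H:8](C(F)(F)F)[O:6][CH:9]=[O:2]>>[OH:2][CH:9]=[O:6].O=[N+]([O-])/[CH:3]=[CH:8]/C(F)(F)F`.

Seeing these structures, the forecaster pictured a six-membered cycle: O2 would take H3 from C3 while the bond from C8 to O6 would break and the acid would leave.

The step drawn here, read from left to right, is an ester pyrolysis (syn elimination of an acid from a carboxylic or carbonic ester).

Read off the drawing: C3 carries the nitro group and H3, and C8 carries the trifluoromethyl group and O6. O6 is bonded to C9, and C9 is double-bonded to O2. On the right of the arrow, H3-O2 forms, H3-C3 breaks and C8-O6 breaks. C3-C8 rises to a double bond, O6-C9 rises to a double bond, and C9-O2 drops to a single bond.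

Now the forecaster's line of thought. The forecaster reasoned that the nitro group would make H3 strongly acidic and would stabilize negative charge on C3. It reasoned that this should lower the cost relative to a plain alkyl ester. The trifluoromethyl group on C8 was thought to add some cost to the carbon-oxygen rupture. The forecaster judged that these two effects should be balanced against each other to reach a free-energy barrier. H3 should sit roughly midway and somewhat closer to O2 than to C3. The forecaster concluded that the saddle should sit neither early nor late but central along the path.

Over to the calculation, with the geometry of the saddle point to start. The optimised structure has a single imaginary frequency of 854i cm-1, and along the path the bonds change in one stage. The motion across the saddle point comes next: H3-C3 makes up 58% of the stretching of the three forming and breaking bonds in the imaginary mode, and H3-O2 makes up 34% of the stretching of the three forming and breaking bonds in the imaginary mode. C8-O6 makes up 8% of the stretching of the three forming and breaking bonds in the imaginary mode.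

Take the carbon side of the hydrogen. The computed structures give H3-C3 measuring 1.09 Å at the reactant end of the path and H3-C3 measuring 1.56 Å at the transition state. The forecast of 1.38 Å for H3-C3 proved 0.18 Å too short.

Then the oxygen side of the same hydrogen, where the path gives H3-O2 measuring 0.98 Å at the product end of the path and H3-O2 measuring 1.10 Å at the transition state. As for this bond, the forecast of 1.22 Å for H3-O2 proved 0.12 Å too long.

The carbon-oxygen bond that opens the ester has C8-O6 measuring 1.43 Å at the reactant end of the path and C8-O6 measuring 1.75 Å at the transition state.

How high is this saddle point? For energies, here the level is ωB97M-V/def2-TZVP//B3LYP-D3(BJ)/def2-SVP in the gas phase, energies are told in free energy (low modes after Grimme, 1 atm) and a barrier is measured from the minimum at the reactant end of the path, save where something else is named. The climb comes out as a barrier of 39.3 kcal/mol above the minimum at the reactant end of the path, in free energy (low modes after Grimme, 1 atm) at ωB97M-V/def2-TZVP//B3LYP-D3(BJ)/def2-SVP in the gas phase. The blind forecast of 35.0 kcal/mol for the barrier in free energy (low modes after Grimme, 1 atm) above the minimum at the reactant end of the path at ωB97M-V/def2-TZVP//B3LYP-D3(BJ)/def2-SVP in the gas phase proved 4.3 kcal/mol too low.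

Across the whole step, the calculation has a 6.5 kcal/mol reaction energy between the minima at the two ends of the path, in free energy (low modes after Grimme, 1 atm) at ωB97M-V/def2-TZVP//B3LYP-D3(BJ)/def2-SVP in the gas phase.

How far have the bonds come at the saddle point? The bond orders are of Wiberg's kind, in the IAO basis and the charges are IAO charges, at B3LYP-D3(BJ)/def2-SVP. The two bonds to the hydrogen show a bond order of 0.27 for H3-C3 at the transition state and a bond order of 0.56 for H3-O2. The opening ester bond shows a bond order of 0.53 for C8-O6. The bond order of C8-O6 at the transition state, 0.53, is larger than that of H3-C3, 0.27. The remaining bonds of the cycle show a bond order of 1.26 for C3-C8 at the transition state, a bond order of 1.47 for O6-C9 and a bond order of 1.42 for C9-O2.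

Raw orders are one thing, and the share of each bond's whole change is another. H3-O2 stands at 70% of its change in bond order, and H3-C3 stands at 71% of its change in bond order. C8-O6 stands at 43% of its change in bond order. At the transition state, H3-C3 is further along than C8-O6. On average the three forming and breaking bonds stand at 61% of their change in bond order at the transition state. On where the saddle point sits along the path, the blind forecast that the transition state would be central does not hold: the saddle point is late.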